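What can be read off the drawing before any number is asked for? In `C[CH:6]([CH:2]=[O:5])/[CH:9]=N\N` the carbon C6 carries a methyl group, the aldehyde carbon C2 and the hydrazone carbon C9. C2 is double-bonded to the oxygen O5, and C9 is double-bonded to a nitrogen that bears an amino group. In `C/[CH:6]=[CH:2]/[O:5]/[CH:9]=N\N` the hydrazone carbon sits on oxygen. The bond C9-O5 forms, and the bond C9-C6 breaks. C2-C6 rises to a double bond, and C2-O5 drops to a single bond. The reacting atoms C9, C6, C2 and O5 make up a ring of four atoms at the transition state.

What would somebody think who had only these drawings? The forecaster pictured the hydrazone carbon bridging C6 and O5 in a single saddle point, and it expected no intermediate on the way. The forecaster reasoned that a shift through so small a ring should suffer from poor overlap and two stretched partial bonds. It thought that positive character on C9 could spread onto the hydrazone nitrogens, while the negative charge should be taken up by C6, C2 and O5. The forecaster argued that this polarisation should ease the climb, but that the cost of giving up a carbon-carbon bond for what it took to be a weaker carbon-oxygen bond would remain; it mistook the source of that cost, which lies in trading a carbonyl π bond for an alkene π bond, not in any inherent weakness of a carbon-oxygen single bond. The forecaster reasoned that the bond it took to be stronger, with a stabilised migrating carbon, should stretch before the new bond gains anything. It judged the two ends to be alike in stability, so it expected a saddle point midway between them.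

Before any of this is tested, two conventions have to be known. On the energies: unless something else is named, an energy here is an electronic energy at B3LYP-D3(BJ)/def2-SVP in the gas phase, and a barrier is counted from the minimum at the reactant end of the path. On the bonds: the bond orders are of Wiberg's kind, in the IAO basis.

Where do the migrating carbon and its two partners stand in the middle of the path? The calculation finds that at 50% of the stretch of the path in which the bonds change the electronic energy at B3LYP-D3(BJ)/def2-SVP in the gas phase is 69.8 kcal/mol above the minimum at the reactant end of the path, with C9-O5 at 1.84 Å (bond order 0.44), C9-C6 at 2.06 Å (0.43). How high is the top itself? The path culminates in a 69.9 kcal/mol barrier in electronic energy above the minimum at the reactant end of the path at B3LYP-D3(BJ)/def2-SVP in the gas phase. A second functional on the same geometry yields a 72.0 kcal/mol barrier in electronic energy above the minimum at the reactant end of the path at ωB97M-V/def2-TZVP//B3LYP-D3(BJ)/def2-SVP in the gas phase. As to the height, the blind forecast of 42.0 kcal/mol for the barrier in electronic energy above the minimum at the reactant end of the path at B3LYP-D3(BJ)/def2-SVP in the gas phase was 27.9 kcal/mol too low.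

Where on the path does that top lie? The transition state comes at 51% of the stretch of the path in which the bonds change. On the question of position, the blind forecast that the transition state would be central holds: judged by how far the bond changes have come, the transition state is central.

Which of the two bonds at C9 moves ahead of the other? Two markers speak to that: C9-C6 is half changed at 46% of the stretch of the path in which the bonds change, and C9-O5 is half changed at 54% of that stretch. The blind forecast that C9-C6 would change before C9-O5 along the path has the numbers leaning in its favour: they put C9-C6 ahead, though not by enough on every measure for a firm call.

Is there any resting place between the two ends? Regarding the form of the path, the forecast that the path would run in one stage holds: the path has a single stage.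

What remains to look at is the product end, where C9 has its new neighbour: at 97% of the stretch of the path in which the bonds change the electronic energy at B3LYP-D3(BJ)/def2-SVP in the gas phase is 37.4 kcal/mol above the minimum at the reactant end of the path, with C9-O5 at 1.45 Å (bond order 0.91), C9-C6 at 2.38 Å (0.04).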